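`C[C:4](=O)/[CH:7]=[CH:1]\[OH:3]`

What sits at the reacting atoms as drawn? C4 is a ketone carbonyl carbon that bears a methyl group and is joined to the alkene carbon C7. C1, at the other end of that double bond, bears the hydroxyl oxygen O3, and C1 and C7 each carry one hydrogen. The step is `C[C:4](=O)/[CH:7]=[CH:1]\[OH:3]>>C[C:4](=O)[OH:3].[CH:1]#[CH:7]`.

What changes in this step is this: a carbon-oxygen bond forms, a carbon-carbon bond breaks, a carbon-oxygen bond breaks and a carbon-carbon double bond becomes a triple bond; the class of this step holds steps that start from one molecule, taken from a public data set and computed anew, that share one pattern of such changes with it. The class takes in which changing bonds share an atom and leaves out all else in a structure; in size the members go up to 10 non-hydrogen atoms.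

What is the starting molecule? It is a single open-chain molecule, an enol whose double bond also carries an acetyl group, with the acetyl and hydroxyl groups drawn cis across C1-C7.

Which bonds change, and between which atoms? C1-O3 breaks and C4-O3 forms, in the same step in which C4-C7 breaks. C1-C7, a double bond as drawn, rises to a triple bond. At the saddle point the reacting atoms C4, C7, C1 and O3 form a ring of four atoms.

What is new in the products? There are two molecules: acetic acid, in which C4 now bears O3 beside its methyl group and carbonyl oxygen, and acetylene, in which C1 and C7 share the new triple bond and each bears one hydrogen.

Gas phase, electronic energies, barriers from the minimum at the reactant end of the path; the geometries come from B3LYP-D3(BJ)/def2-SVP. This step's barrier is 98.6 kcal/mol at B3LYP/def2-SVP and 98.2 kcal/mol at B3LYP-D3(BJ)/def2-SVP: it moves by -0.4 kcal/mol. That move has a median of +0.1 kcal/mol in its class (87 steps computed alike) and runs from -0.6 kcal/mol to +0.7 kcal/mol in eight of ten: this step lies inside that span. A small median move, +0.1 kcal/mol: the allowance is what to mind; what carries over to a next step computed alike is the barrier at B3LYP/def2-SVP plus the class's median, with an allowance of 0.7 kcal/mol, as an estimate of the barrier at B3LYP-D3(BJ)/def2-SVP: of the steps counted, eight of ten or more bear that out. On this step itself the barrier at B3LYP/def2-SVP lies 0.4 kcal/mol from the one at B3LYP-D3(BJ)/def2-SVP; the median added brings it to 98.7 kcal/mol, 0.5 kcal/mol away: within the allowance; for this one step adding the median widens the miss. The 87 steps counted include this step.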